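`N#[C:4]/[C:2](N)=[C:6](/O)[NH2:7]`

Bonds to make and break, for later reference: C2-C4, C6-N7 and N7-C4, all in `N#[C:4]/[C:2](N)=[C:6](/O)[NH2:7]>>N[C:2]#[C:6]O.N#[C:4][NH2:7]`. In this step, as in every member of its class, a carbon-nitrogen bond forms, a carbon-carbon bond breaks, a carbon-nitrogen bond breaks and a carbon-carbon double bond becomes a triple bond; the members are steps that start from one molecule, all from a public data set and recomputed here. Membership goes by the changing bonds and by which of them share an atom, not by what else the molecule bears; the largest member has 10 non-hydrogen atoms.

The reactant is one open-chain molecule with the double bond C6-C2 at its centre. C2 carries an amino group and the cyano group, whose carbon is C4. C6 carries a hydroxyl group and the amino group whose nitrogen is N7. As drawn, the cyano group and N7 stand cis across that double bond. C4 has a triple bond to its own nitrogen and bears no hydrogen, while N7 bears two hydrogens. The new bond N7-C4 joins the amino nitrogen on C6 to the cyano carbon on C2. C2-C4 breaks and C6-N7 breaks. At the saddle point the reacting atoms C2, C4, N7 and C6 form a ring of four atoms. The step ends as two molecules. One is cyanamide, `N#[C:4][NH2:7]`, with N7 now bonded to C4. The other is the alkyne `N[C:2]#[C:6]O`, where C6-C2 is a triple bond, C2 bears only its amino group and C6 only its hydroxyl group.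

Barriers from the minimum at the reactant end of the path, in electronic energy, in the gas phase, on geometries optimised at B3LYP-D3(BJ)/def2-SVP. Between B3LYP/def2-SVP and B3LYP-D3(BJ)/def2-SVP this step's barrier moves by -0.1 kcal/mol: from 89.9 kcal/mol to 89.8 kcal/mol. Among the 56 steps of its class computed alike the median move is -0.1 kcal/mol; between -1.1 kcal/mol and +0.5 kcal/mol lie eight of ten: this step lies inside that span. In the median the class hardly moves, by -0.1 kcal/mol: what matters is the allowance; what carries over to a next step computed alike is the barrier at B3LYP/def2-SVP plus the class's median, with an allowance of 1.0 kcal/mol, as an estimate of the barrier at B3LYP-D3(BJ)/def2-SVP: eight of ten or more of the counted steps lay inside. Left as it stands, this step's 89.9 kcal/mol at B3LYP/def2-SVP lies 0.1 kcal/mol from its barrier at B3LYP-D3(BJ)/def2-SVP; adding the median gives 89.8 kcal/mol and leaves 0.0 kcal/mol: within the allowance. The 56 steps counted include this step. With the geometries unchanged, a better level, ωB97M-V/def2-TZVP, gives this step a barrier of 97.1 kcal/mol.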